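`O=C(C(F)(F)F)[C@:2]1(C(F)(F)F)[CH2:6][C:1](=O)[O:7]1>>O=[C:1]=[CH2:6].O=C(C(F)(F)F)[C:2](C(F)(F)F)=[O:7]`

`O=[C:1]1[CH2:6][C@@:2](c2ccccn2)(C(F)(F)F)[O:7]1>>O=[C:1]=[CH2:6].FC(F)(F)[C:2](c1ccccn1)=[O:7]`

The pair shown is made of two reactions of a single class: from left to right as drawn, a [2+2] cycloreversion of a beta-lactone to a ketene and a carbonyl compound each time.

The trifluoroacetyl member and the 2-pyridyl member have the same ring on the left-hand side: one molecule, a four-membered lactone. In each, the ring is made up of C1, the carbonyl carbon; C6, a methylene carbon; C2, which bears a trifluoromethyl group and the group that varies; and O7, the ring oxygen. The right-hand side of each reaction holds two molecules: the ketene, which contains C1 and C6 and is identical for both members, and a ketone built on C2 and O7. Two bonds of the ring are gone on the right-hand side: C6-C2 breaks and O7-C1 breaks. Two double bonds stand there that the left-hand side does not have: C6-C1 rises to a double bond in the ketene, and C2-O7 rises to a double bond in the ketone. The one group that is changed sits directly on C2, an atom whose bonds change, on both sides of each reaction. In the trifluoroacetyl member it is bonded through its carbonyl carbon, and the ketone on the right-hand side has two adjacent carbonyl groups. In the 2-pyridyl member it is bonded through the ring carbon next to the pyridine nitrogen, and the ketone on the right-hand side has C2 between that ring and the trifluoromethyl group.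

Right-hand side less left-hand side, taken between the separate, relaxed molecules of the two sides: that is either member's reaction energy; what is compared throughout is the electronic reaction energy at B3LYP-D3(BJ)/def2-SVP; a difference of 1.0 kcal/mol or less is too close to call; above that, the lower reaction energy is the more negative or less positive one; structures are not part of the comparison: reactants and products are the gas-phase ones in both media. In the gas phase the reaction energy of the trifluoroacetyl member is 37.5 kcal/mol and that of the 2-pyridyl member 33.2 kcal/mol; the two differ by 4.3 kcal/mol, with the 2-pyridyl member the lower. In a conductor-like polarizable continuum model of acetonitrile the trifluoroacetyl member shows a reaction energy of 38.3 kcal/mol, the 2-pyridyl member one of 32.2 kcal/mol: a difference of 6.1 kcal/mol, and the 2-pyridyl member lies lower. Run the 2-pyridyl member's reaction forwards and the trifluoroacetyl member's backwards, on paper: the energy of that exchange is the 2-pyridyl member's reaction energy less the trifluoroacetyl member's. The trifluoroacetyl member's reaction energy shifts by +0.8 kcal/mol between the gas phase and the conductor-like model of acetonitrile; the 2-pyridyl member's shifts by -1.0 kcal/mol; with its sign, the difference is -4.3 kcal/mol before and -6.1 kcal/mol after the change, 1.8 kcal/mol apart. In this class, where 170 pairs of 138 reactions are counted, a pair's difference changes by a median of 0.5 kcal/mol, against 0.4 kcal/mol for a reaction energy alone, both as sizes; in eight pairs out of ten the change is 1.0 kcal/mol or less; a lower member can be named in the gas phase in 136 pairs: in the conductor-like model of acetonitrile the same member is lower in 129, the other in none, and the call is too close in 7; that count includes this pair. If the pair is a new one of this class, take the difference as it stands in the gas phase and use that value in the conductor-like model of acetonitrile: eight pairs out of ten stay within 1.0 kcal/mol; of the 136 ranked pairs the ranking survives in 129; single reaction energies are shifted no more than differences in this class: 0.4 kcal/mol against 0.5 kcal/mol in the median; the accuracy of the continuum model is not what these counts test. For this pair the rule is off by 1.8 kcal/mol, a miss outside the 1.0 kcal/mol that covers eight pairs in ten; the 2-pyridyl member stays the lower member, in the gas phase and in the conductor-like model of acetonitrile.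

How often such an estimate holds was counted on some computed cases of the class; for further cases it may hold less often.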